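Student: People quote "the barrier" for this step, but which number do they actually mean?

Tutor: Let us begin with the drawing. The step as drawn is `C[S@@+:5](CC[C@@H](C(=O)[O-])N1C(=O)c2ccccc2C1=O)[O-:3].C[CH2:4][Br:2]>>C[S@@+:5](CC[C@@H](C(=O)[O-])N1C(=O)c2ccccc2C1=O)[O:3][CH2:4]C.[Br-:2]`. On the left, O3 carries a formal negative charge and sits on S5, which carries a formal positive charge. S5 also bears a methyl group and a chain of two methylene groups. That chain runs to a carbon holding a carboxylate group and a ring nitrogen flanked by two carbonyl groups. In the bromoethane, C4 is a methylene carbon bearing a methyl group and Br2. Between the two sides, the O3-C4 bond forms and the C4-Br2 bond breaks, and Br2 stands alone as an anion on the right.

As drawn, the step is an SN2 attack on an alkyl halide by an anion.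

Three questions are open. How high is the saddle point? In which kind of energy is it measured? From which zero is it counted?

Let me fix the convention: the zero is the separate molecules, with gas-phase electronic energy, if nothing else is said. Both geometries and energies are those of OrbMol v2, which is a neural network potential. For this step the calculation finds a barrier that comes to 14.3 kcal/mol above the separate molecules, in electronic energy. The path was traced from one starting conformer.

Now take the kind of energy. In the treatment of low modes used for free energy, each vibration's entropy lies between that of a harmonic oscillator and that of a free rotor, and the softer the vibration, the closer it comes to the rotor, while zero-point energy and enthalpy stay harmonic. In free energy (1 atm, 298 K, low modes after Grimme), the barrier from the separated molecules lies 13.3 kcal/mol above its value in electronic energy. The same saddle point then carries a barrier that comes to 27.6 kcal/mol above the separate molecules, in free energy.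

Finally, take the zero. Two partners offer two choices: the molecules apart, or the pair once it has formed. The second choice gives a barrier that comes to 22.2 kcal/mol above the complex of the two partners, in electronic energy. From the partners' complex the electronic barrier is 7.9 kcal/mol higher than from the separate molecules. Beside it stands a barrier that comes to 23.8 kcal/mol above the complex of the two partners, in free energy. The potential was built to copy ωB97M-V in def2-TZVPD.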